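`c1ccc([CH:5]=[N+:2]=[N-:9])cc1.N#CC[C:3]#[CH:4]>>N#CC[C:3]1=[CH:4][N:9]=[N:2][C@H:5]1c1ccccc1`

`c1ccc([CH:5]=[N+:2]=[N-:9])cc1.FC(F)[C:3]#[CH:4]>>FC(F)[C:3]1=[CH:4][N:9]=[N:2][C@H:5]1c1ccccc1`

As drawn, from left to right, either reaction is a 1,3-dipolar cycloaddition of a diazo compound to an alkyne.

The diazo partner is the same molecule in the cyanomethyl member and in the difluoromethyl member: phenyldiazomethane. Its carbon C5 carries a phenyl ring and one hydrogen and is double-bonded to the central nitrogen N2, which is double-bonded in turn to the terminal nitrogen N9; as drawn, N2 bears the formal positive charge and N9 the formal negative one. The other partner in each reaction is a terminal alkyne, with a triple bond between C3 and C4 and a hydrogen on C4. The bond changes are common to the two members. C5-C3 forms and N9-C4 forms, and no bond is drawn as breaking. C5-N2 drops to a single bond, and the C3-C4 triple bond becomes a double bond. The one group that is changed sits directly on C3, an atom that gains a bond: the cyanomethyl member has a methylene carrying a cyano group there, and the difluoromethyl member has a carbon carrying two fluorines and a hydrogen. Each product is a five-membered ring of C3, C4, N9, N2 and C5, with the phenyl ring on C5 and the changed group on C3.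

Either member's barrier starts from the separated molecules; the level and the medium stay the same throughout: B3LYP-D3(BJ)/def2-SVP, in the gas phase; each structure is optimised at B3LYP-D3(BJ)/def2-SVP, and the harmonic frequencies are computed on it at the same level; at 1.0 kcal/mol or less a gap counts as too close to call; 298.15 K and 1 atm, ideal gas, are the conditions of the free energies; the free energy, unlike the electronic energy, counts that two separate molecules give up free motion to reach one saddle point.

In electronic energy one finds a barrier of 9.0 kcal/mol for the cyanomethyl member and of 7.1 kcal/mol for the difluoromethyl member, a gap of 1.9 kcal/mol with the difluoromethyl member as the lower.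

The barriers in free energy are 22.8 kcal/mol for the cyanomethyl member and 20.6 kcal/mol for the difluoromethyl member, a gap of 2.2 kcal/mol with the difluoromethyl member as the lower.

With the change of the kind of energy the cyanomethyl member's barrier moves by +13.8 kcal/mol and the difluoromethyl member's by +13.5 kcal/mol; the gap, the difluoromethyl member's barrier less the cyanomethyl member's, goes from -1.9 kcal/mol to -2.2 kcal/mol: a move of 0.3 kcal/mol.

With 327 pairs of 313 reactions of this class counted, a single barrier moves by a median of 12.8 kcal/mol, the gap of a pair by a median of 0.6 kcal/mol, signs left aside; eight of ten gaps keep within 1.1 kcal/mol; among the 226 pairs with a called gap in electronic energy the order is the same in free energy for 196, the other way round for none and too close to call for 30; the count holds this pair too.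

Turning to a further pair of the class, the gap in free energy is usually found within 1.1 kcal/mol of the gap in electronic energy; the barriers themselves move at least twice as far: 12.8 kcal/mol in the median against 0.6 kcal/mol; these numbers are on the change of the kind of energy alone, not on how true the harmonic treatment is.

Worked on this pair: a move of 0.3 kcal/mol, within the 1.1 kcal/mol that eight of ten keep; the pair's order holds: the difluoromethyl member has the lower barrier in electronic energy and in free energy.

How often such an estimate holds was counted on some computed cases of the class; for further cases it may hold less often.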